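`C/[N:9]=[C:1](\O)[NH:8][CH:7]=O`

A methyl group sits on N9, a hydroxyl group on C1, and a formyl group, with C7 as its carbon, on N8, which also bears a hydrogen: `C/[N:9]=[C:1](\O)[NH:8][CH:7]=O>>[H]/[N:8]=[C:1](\O)[N:9](C)[CH:7]=O`. Sorted by what happens to the bonds, this step stands with steps that start from one molecule, from two public data sets, recomputed alike, in which likewise a carbon-nitrogen bond forms, a carbon-nitrogen bond breaks, a carbon-nitrogen single bond becomes a double bond and a carbon-nitrogen double bond becomes a single bond. Of a structure only the changing bonds, and which of them have an atom in common, decide on membership; 9 non-hydrogen atoms is the largest member's size.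

What is the reactant? It is an open chain in which C1 stands between two nitrogen atoms. A double bond joins C1 to N9, a single bond joins it to N8, and its third neighbour is the hydroxyl oxygen. C7 bears a hydrogen and a double-bonded oxygen, and N8 links this formyl carbon to C1.

Which bonds change? The formyl group passes from N8 to N9: C7-N9 forms and N8-C7 breaks. Within the central unit, N8-C1 rises to a double bond and C1-N9 drops to a single bond. At the saddle point, C1, N8, C7 and N9 form a ring of four atoms.

What is new in the product? N9 now bears the methyl group, C1 and C7, and N8 bears its hydrogen and C1 alone.

Geometries from B3LYP-D3(BJ)/def2-SVP; on them electronic energies in the gas phase, barriers from the minimum at the reactant end of the path.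

This step's barrier is 41.4 kcal/mol at M06-2X/def2-TZVP and 40.0 kcal/mol at ωB97M-V/def2-TZVP: it moves by -1.4 kcal/mol. For that change the class's median is -1.7 kcal/mol over 83 steps computed alike; eight of ten lie between -2.7 kcal/mol and -1.2 kcal/mol; this step lies inside that span. A next step of this class computed alike: its barrier at M06-2X/def2-TZVP plus the class's median, give or take 1.0 kcal/mol, is what to expect at ωB97M-V/def2-TZVP: it held in eight of ten or more of these steps. If nothing is added, this step's barrier at M06-2X/def2-TZVP is 1.4 kcal/mol off the one at ωB97M-V/def2-TZVP; with the median added the sum reads 39.7 kcal/mol and misses by 0.3 kcal/mol: within the allowance. The 83 steps counted include this step.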